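On seeing the structures, the forecaster thought of a fragmentation in which every bond change runs around one small ring of reacting atoms. What do the drawn structures themselves say? The reactant is `[H]/N=[CH:7]/[C@@H:4](N)[N:8](O)[NH2:2]`. The amino nitrogen N2 hangs on N8, which also bears a hydroxyl group. N8 is bonded to C4, and C4 carries a free amino group and the imine carbon C7. On the product side stand `N/[CH:4]=[N:8]\O` and `[H]/N=[CH:7]/[NH2:2]`. N2-C7 forms, C4-C7 breaks, N8-N2 breaks, and C4-N8 rises to a double bond.

How high should the climb be? The forecaster reasoned that a tight ring with poor overlap between the migrating nitrogen and the imine carbon would make the step costly. It reasoned further that the amino group on C4 and the hydroxyl-bearing nitrogen would feed electron density toward C4 as its bond to C7 stretched. The forecaster judged that N2 would be a good nucleophile held by a weak bond, so it expected a barrier below that of a plain thermal four-centre fragmentation. As to geometry, the forecaster argued that the release of energy should pull the transition state toward the reactant side, while the need to build the new bond inside the ring should push it back toward the middle. It expected C4-C7 to be strongly stretched there and the new N2-C7 contact to be still long.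

What has to be known before anything else? The distances in the ring of four reacting atoms. Start with the bond that is made: the optimised saddle point has N2-C7 at 1.51 Å at the transition state, against N2-C7 at 1.35 Å at the product end of the path. The blind forecast of 1.90 Å for N2-C7 at the transition state came out 0.39 Å too long. Next the carbon-carbon bond, which the calculation puts as C4-C7 at 1.51 Å at the reactant end of the path and C4-C7 at 1.66 Å at the transition state. For this distance, the forecast of 2.02 Å for C4-C7 came out 0.36 Å too long. The third bond of the ring goes from N8-N2 at 1.39 Å at the reactant end of the path to N8-N2 at 1.87 Å at the transition state.

Distances alone do not tell how far each bond has come, and a measure is needed: the bond orders are of Wiberg's kind, in the IAO basis and the charges are IAO charges. By that measure N2-C7 has made 68% of its change in bond order at the transition state, and N8-N2 has made 47% of its change in bond order. For the carbon-carbon bond, C4-C7 has made 21% of its change in bond order. Over the ring, the three forming and breaking bonds have made 45% of their change in bond order on average. On where the saddle point lies, the blind forecast that the transition state would be central holds: the transition state is central.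

What remains is the price. A convention comes before it: unless something else is named, an energy here is an electronic energy at B3LYP-D3(BJ)/def2-SVP in the gas phase, and a barrier is counted from the minimum at the reactant end of the path. Between the two ends the computed path shows a reaction energy of -33.8 kcal/mol in electronic energy between the minima at the two ends of the path at B3LYP-D3(BJ)/def2-SVP in the gas phase. The climb itself comes out as a barrier in electronic energy above the minimum at the reactant end of the path at B3LYP-D3(BJ)/def2-SVP in the gas phase that comes to 64.7 kcal/mol. The blind forecast of 35.0 kcal/mol for the barrier in electronic energy above the minimum at the reactant end of the path at B3LYP-D3(BJ)/def2-SVP in the gas phase came out 29.7 kcal/mol too low.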